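Two bonds have to be made in `O=[C:1]=[CH:5]Br.FC[CH:9]=[O:3]>>O=[C:1]1[C@H:5](Br)[C@@H:9](CF)[O:3]1`: C5-C9 and C1-O3. As drawn, from left to right, this step is a [2+2] cycloaddition of a ketene with a carbonyl compound to a beta-lactone. In the ketene `O=[C:1]=[CH:5]Br`, C1 stands between two double bonds, one to an unlabelled oxygen and one to C5. C5 carries a bromine atom and a hydrogen atom. In the aldehyde `FC[CH:9]=[O:3]`, C9 is doubly bonded to O3 and carries a hydrogen atom and a fluoromethyl group. The fluorine atom stands on the carbon next to C9, and C9 itself bears no halogen.

C5-C9 forms between the bromine-bearing carbon of the ketene and the carbonyl carbon of the aldehyde. C1-O3 forms between the central carbon of the ketene and the carbonyl oxygen of the aldehyde. Both new bonds belong to the same step. As drawn, no bond between two atoms is lost outright: C5-C1 drops to a single bond, and C9-O3 drops to a single bond. The double bond from C1 to the unlabelled oxygen stands on both sides of the arrow and remains in the product as its carbonyl group.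

The beta-lactone `O=[C:1]1[C@H:5](Br)[C@@H:9](CF)[O:3]1` has a four-membered ring. Going round this ring, the atoms run C1, C5, C9, O3 and back to C1. O3 is the ring oxygen, bonded to C1 and to C9, and it carries no further group. C1 carries the carbonyl oxygen outside the ring. C5 keeps its bromine atom and its hydrogen atom, and C9 keeps its fluoromethyl group and its hydrogen atom. Halogen therefore stands on both sides of the new C5-C9 bond: bromine directly on C5, and fluorine one carbon removed from C9. C5 and C9 are neighbours in the ring, and each is a stereocentre in the product as drawn, with four different groups around it. Counted from the complex of the two partners, the energies are electronic, at B3LYP-D3(BJ)/def2-SVP in the gas phase; how far a bond has come is measured by the share made of its change in Wiberg bond order from end to end of the path. This step's barrier is 21.7 kcal/mol and its reaction energy -29.9 kcal/mol. The saddle point has C5-C9 at 2.33 Å (bond order 0.29) and C1-O3 at 1.78 Å (bond order 0.44). There the two forming bonds have come 35% of their way on the mean; in its class, 342 steps computed alike, the median is 34% and eight of ten lie between 29% and 41%: this step lies inside that span. Cut in two at their median reaction energy, -30.7 kcal/mol, these steps part so: the more downhill half has its saddle points at a median of 32%, the other half at 36%: 4 points apart, the more downhill half the less far along, but step by step the tie is weak (a correlation of +0.33 between reaction energy and progress; under +0.50): in this class the two halves do not part clearly; this step is of the less downhill half. Over 87 classes computed alike the classes' saddle points lie at a median of 27% in the most downhill third of the classes, by their median reaction energies (-107.9 kcal/mol to -31.5 kcal/mol), of 39% in the middle third and of 51% in the third at the uphill end (-9.5 kcal/mol to +39.7 kcal/mol); this step's class, at -30.7 kcal/mol, stands in the middle third; for related steps textbooks know this direction, the more downhill the earlier the saddle point, as the Hammond postulate. A next step of this step's class has 7 points to allow for around the class's median: eight of ten or more of its steps keep within that.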